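The bonds to be made and broken carry their atom labels in the reaction as drawn: `Fc1ccc(cc1)/[N:8]=[CH:5]/c1ccc(C#Cc2ccccc2)s1.C1[C:9](=[CH:6]CCC1)[N:10]1CCC[C@H]1[C:11]([OH:1])=O>>s1c([C@H:5]([C@H:6]2/[C:9](=[N+:10]3\CCC[C@H]3[C:11](=O)[O-:1])CCCC2)[NH:8]c2ccc(cc2)F)ccc1C#Cc1ccccc1`. C6 of the enamine and C5 of the imine are joined: C5-C6 forms. In the same step N8-H1 forms and H1-O1 breaks, and H1 leaves the acid group for N8. C9-C6 becomes single, N10-C9 rises to a double bond and N8-C5 drops to a single bond. The product bears a formal positive charge on N10 and a formal negative charge on O1.

The change drawn is an addition of a proline enamine to an imine.

How high is the barrier of this step? And which number deserves that name, given that one saddle point can be quoted in more than one kind of energy and from more than one zero?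

A convention comes first: the measure is gas-phase electronic energy, from the separate molecules, save where noted. Behind the structures and energies stands OrbMol v2, a neural network potential.

In the calculation, the saddle point carries a barrier that comes to 5.0 kcal/mol above the isolated molecules, in electronic energy. The path started from one starting conformer.

What becomes of that number in another kind of energy? Free energy is the next kind to ask about. The treatment of low modes after Grimme gives each vibration an entropy between that of a harmonic oscillator and that of a free rotor, the softer the vibration, the closer to the rotor, while zero-point energy and enthalpy stay harmonic. Free energy (1 atm, 298 K, low modes after Grimme) instead of electronic energy raises the barrier measured from the isolated molecules by 17.1 kcal/mol. With that treatment the step has a barrier that comes to 22.1 kcal/mol above the separated molecules, in free energy.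

From where is the barrier counted? The two molecules can be taken apart, or as the bound pair that they form. For the bound pair the calculation returns a barrier that comes to 18.7 kcal/mol above the partners' complex, in electronic energy. From the complex of both partners the electronic barrier is 13.7 kcal/mol higher than from the separated molecules. Beside it stands a barrier that comes to 20.5 kcal/mol above the two partners' complex, in free energy.

And what lies on the product side? The step shows a reaction energy that comes to 4.3 kcal/mol between the minima at either end (counted from the reactants' complex, not from the separated molecules), in electronic energy. The potential imitates ωB97M-V in def2-TZVPD. To match DFT on like steps, the energy of the saddle point was lowered by three tenths of a kcal/mol. Electronic energies hold no zero-point energy, while a hydrogen moves in this step.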